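What has to be known before anything else is what is drawn: `Fc1c(F)c(F)c([N:9]=[N+:8]=[N-:7])c(F)c1F.O=[N+]([O-])[C:3]1=[CH:5]CCC1>>O=[N+]([O-])[C@@:3]12CCC[C@@H:5]1[N:7]=[N:8][N:9]2c1c(F)c(F)c(F)c(F)c1F`. The forecaster reasoned that the nitro group would pull density out of the double bond and that C5 would become the more electrophilic end. As drawn, from left to right, this step is a 1,3-dipolar cycloaddition of an azide to an alkene. Partner A is `[N-:7]=[N+:8]=[N:9]c1c(F)c(F)c(F)c(F)c1F`, which bears N7, N8 and N9, and partner B is `O=[N+]([O-])[C:3]1=[CH:5]CCC1`, which bears C3 and C5. On the drawing, N9 carries the pentafluorophenyl ring, C3 carries the nitro group, and N7 is the terminal nitrogen. Two bonds must form, N9-C3 and N7-C5, and they close a five-membered ring fused to the cyclopentane.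

What could be said of those two contacts from the structures alone? The forecaster mistook N7 for the most nucleophilic end, which in an azide is the substituted nitrogen, and reasoned that N7-C5 should be the shorter contact. It reasoned that N9-C3 should stay longer, because on that same mistaken premise N9 would be less nucleophilic, and because C3 would become quaternary. The height of the climb was a separate question. The forecaster judged that the pentafluorophenyl group would drain density from the azide and that this would make a mismatched pairing with the nitro-bearing alkene. It expected further resistance at C3 and an entropic penalty from joining two molecules into one. The forecaster pictured partly formed bonds at the saddle point and expected a central transition state.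

Is there one saddle point between the two sides, or several? The path runs in one stage, with a single imaginary frequency of 383i cm-1.

How close do the atoms stand at that point? The optimised structure has N7-C5 at 2.04 Å at the transition state. The forecast of 2.05 Å for N7-C5 is 0.01 Å longer than the calculated value and counts as a hit. The second contact comes to N9-C3 at 2.19 Å. The forecast of 2.45 Å for N9-C3 is 0.26 Å longer than the calculated value. For scale, the finished ring has N7-C5 at 1.48 Å at the product end of the path and N9-C3 at 1.45 Å.

How much does it cost to reach this geometry? An energy means nothing until its terms are fixed: here the level is ωB97M-V/def2-TZVP//B3LYP-D3(BJ)/def2-SVP in the gas phase, energies are told in free energy (low modes after Grimme, 1 atm) and a barrier is measured from the separated molecules, save where something else is named. The calculation yields a barrier of 31.4 kcal/mol above the separated molecules, in free energy (low modes after Grimme, 1 atm) at ωB97M-V/def2-TZVP//B3LYP-D3(BJ)/def2-SVP in the gas phase. The blind forecast of 30.0 kcal/mol for the barrier in free energy (low modes after Grimme, 1 atm) above the separated molecules at ωB97M-V/def2-TZVP//B3LYP-D3(BJ)/def2-SVP in the gas phase lies 1.4 kcal/mol under the calculated value and counts as a hit. And what lies at the far end of the path? There the calculation has a reaction energy of -15.1 kcal/mol between the separate, relaxed molecules of the two sides, in free energy (low modes after Grimme, 1 atm) at ωB97M-V/def2-TZVP//B3LYP-D3(BJ)/def2-SVP in the gas phase.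

Which orbitals could talk to each other across the gap between the molecules? Partner A brings the HOMO of partner A at -7.0 eV at B3LYP-D3(BJ)/def2-SVP and the LUMO of partner A at -1.8 eV at B3LYP-D3(BJ)/def2-SVP. Partner B brings the HOMO of partner B at -7.7 eV at B3LYP-D3(BJ)/def2-SVP and the LUMO of partner B at -2.4 eV at B3LYP-D3(BJ)/def2-SVP. Pairing them across, the gap from the HOMO of partner B to the LUMO of partner A at B3LYP-D3(BJ)/def2-SVP, 5.9 eV, is larger than the gap from the HOMO of partner A to the LUMO of partner B at B3LYP-D3(BJ)/def2-SVP, 4.5 eV.

Has any charge crossed by the time the saddle point is reached, and how much bonding is there? Both questions need a definition: charges are IAO charges and bond orders are Wiberg bond orders in the IAO basis, at B3LYP-D3(BJ)/def2-SVP. Partner A has taken up 0.03 e of charge at the transition state, and partner B has given up 0.03 e of charge at the transition state. The new links stand at an N7-C5 bond order of 0.40 at the transition state and an N9-C3 bond order of 0.27. Within the old frameworks the same geometry has a C3-C5 bond order of 1.43, an N9-N8 bond order of 1.37 and an N7-N8 bond order of 2.10.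

To judge position, each new bond has to be measured against its own end point. N9-C3 has covered 28% of the way to its product bond order, and N7-C5 has covered 41% of the way to its product bond order. On average the two forming bonds stand at 34% of their change in bond order, with a synchronicity of 0.81 at the transition state.

Where, then, does the saddle point lie along the path? The blind forecast that the transition state would be central does not hold: the saddle point is early.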